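One bond has to be made and none has to be broken in `C[C-:9]([CH:4]=[CH2:8])[N+:3]#[C:5]c1c(F)c(F)c(F)c(F)c1F>>C[C:9]1=[CH:4][CH2:8][C:5](c2c(F)c(F)c(F)c(F)c2F)=[N:3]1`: C5-C8 closes. Three further changes go with it in the drawing: C4-C8 drops to a single bond, C9-C4 rises to a double bond, and N3-C5 drops from a triple to a double bond. The step drawn here, read from left to right, is a 1,5-electrocyclisation of a C-vinyl nitrile ylide. The chain of the reactant runs from C8 through C4 and C9 to N3 and on to C5, which bears the pentafluorophenyl group, so the two ends of this chain are the atoms that meet. C9 carries the methyl group and the formal negative charge, and N3 carries the formal positive charge. The drawn product bears no formal charge. Its ring has five members, one of them nitrogen.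

How high is the barrier to this closure? From which point on the energy surface is it counted, and what happens to the number when the same structures are taken to other levels of theory? A barrier needs a zero and a level before it can be quoted. What follows is electronic energy at ωB97M-V/def2-TZVP on geometries from B3LYP-D3(BJ)/def2-SVP in the gas phase, with each barrier counted from the reactant at its lowest located minimum, wherever nothing else is named. On this convention, the closing of C5-C8 has a barrier that comes to 9.7 kcal/mol in electronic energy above the reactant at its lowest located minimum at ωB97M-V/def2-TZVP//B3LYP-D3(BJ)/def2-SVP in the gas phase. A second zero lies on the path itself, the minimum at its reactant end, which is a structure in its own right. The same saddle point, taken from there, has a barrier that comes to 8.7 kcal/mol in electronic energy above the minimum at the reactant end of the path at ωB97M-V/def2-TZVP//B3LYP-D3(BJ)/def2-SVP in the gas phase.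

The next question is how the number behaves when the structures stay put and the energy is evaluated anew. Level after level on the same structures (the saddle point and the minima on both sides, from B3LYP-D3(BJ)/def2-SVP), the barrier in electronic energy above the reactant at its lowest located minimum in the gas phase reads 12.6 kcal/mol at B3LYP-D3(BJ)/def2-SVP, 12.6 kcal/mol at B3LYP/6-31G(d), 11.2 kcal/mol at B3LYP-D3(BJ)/6-31G(d), 12.5 kcal/mol at M06-2X/6-31G(d) and 9.7 kcal/mol at ωB97M-V/def2-TZVP. Each alternative can also be set beside the level that supplied the geometries. Taken in turn, set against B3LYP-D3(BJ)/def2-SVP, B3LYP/6-31G(d)//B3LYP-D3(BJ)/def2-SVP moves the barrier, counted from the reactant at its lowest located minimum, by 0.0 kcal/mol: the two values count as about the same; both barriers are in electronic energy in the gas phase. Next, set against B3LYP-D3(BJ)/def2-SVP, B3LYP-D3(BJ)/6-31G(d)//B3LYP-D3(BJ)/def2-SVP lowers the barrier, counted from the reactant at its lowest located minimum, by 1.4 kcal/mol; both barriers are in electronic energy in the gas phase. Finally, set against B3LYP-D3(BJ)/def2-SVP, M06-2X/6-31G(d)//B3LYP-D3(BJ)/def2-SVP moves the barrier, counted from the reactant at its lowest located minimum, by 0.1 kcal/mol: the two values count as about the same; both barriers are in electronic energy in the gas phase.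

Where does the closure lead, once the five-membered ring stands? The step has a -51.0 kcal/mol reaction energy in electronic energy between the minima at the two ends of the path at ωB97M-V/def2-TZVP//B3LYP-D3(BJ)/def2-SVP in the gas phase. The same path has a -43.3 kcal/mol reaction energy in electronic energy between the minima at the two ends of the path at B3LYP-D3(BJ)/def2-SVP in the gas phase.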